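The question is which bonds have to be made and which broken in the step `[cH:11]1[cH:4][n:10][n:5][cH:9][n:1]1.CC/[CH:7]=[CH:6]/[N+](=O)[O-]>>CC[C@@H:7]1[C@H:4]2[CH:11]=[N:1][C@H:9]([N:5]=[N:10]2)[C@H:6]1[N+](=O)[O-]`, and what each molecule is on either side of it.

The step drawn here, read from left to right, is a Diels-Alder reaction of an azine with an alkene.

C4-C7 and C9-C6 are the two bonds to be made: each forms as a new carbon-carbon single bond, and these new bonds join the two molecules into one. No bond is broken outright as drawn; the rest of the change is a shift in bond order. C7-C6 drops to a single bond. C4-N10, N5-C9, C11-C4 and C9-N1 drop to single bonds, whereas N10-N5 and C11-N1 rise to double bonds.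

The azine is a six-membered ring of three carbon and three nitrogen atoms, in the ring order C11, C4, N10, N5, C9, N1. C4 and C9 face each other across this ring, and each carries one hydrogen. The alkene is a chain of four carbon atoms. Its double bond lies between C7, which bears an ethyl group, and C6, which bears a nitro group; each of these two carbons carries one hydrogen, and the two groups are drawn trans. The product is one bicyclic molecule with C4 and C9 as bridgeheads, linked by three bridges of two atoms each: C11 and N1, N10 and N5, C7 and C6.

The energies are electronic, in the gas phase; the geometries come from B3LYP-D3(BJ)/def2-SVP and stay the same at both levels; a reaction energy is the difference between the separate, relaxed molecules of the two sides.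

This step's reaction energy is -3.1 kcal/mol at B3LYP/def2-SVP and -13.1 kcal/mol at B3LYP-D3(BJ)/def2-SVP; that is a shift of -10.0 kcal/mol.

For this class (586 counted steps), the shift has a median of -10.4 kcal/mol, eight of ten from -12.3 kcal/mol to -8.6 kcal/mol; this step, one of those counted, lies inside that span.

For a further step of this class, the reaction energy at B3LYP-D3(BJ)/def2-SVP is estimated as the one at B3LYP/def2-SVP less 10.4 kcal/mol, usually to within 1.9 kcal/mol, that span's farthest reach from its median; it is the shift's spread that the margin measures: how near either level comes to the true value is another matter.

Applied to this step, the rule turns -3.1 kcal/mol into -13.5 kcal/mol (less 10.4 kcal/mol); the value computed at B3LYP-D3(BJ)/def2-SVP is -13.1 kcal/mol; the difference, 0.4 kcal/mol, is inside the margin.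

How often such an estimate holds was counted on some computed cases of the class; for further cases it may hold less often.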